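Exam question: for the step `CC(C)(c1ccncc1)[C:4]#[CH:9].C[S:2][OH:8]>>CC(C)(c1ccncc1)[C:4](=[CH2:9])[S@@:2](C)=[O:8]`, how far does the barrier differ from level to level on one set of optimised structures?

C4 is the inner carbon of the alkyne. It carries a quaternary carbon, and that carbon bears two methyl groups and a pyridine ring. C9 is the terminal alkyne carbon and bears its own hydrogen. In the other molecule, S2 bears a methyl group and O8, and O8 bears H8. Reading across the arrow, C9-H8 forms, C4-S2 forms and O8-H8 breaks. C9-C4 is drawn triple on the left and double on the right, and S2-O8 goes from single to double. S2 ends up on C4 with O8 still attached, and C9 becomes a methylene end carrying the former H8. As drawn, from left to right, this step is a syn addition of a sulfenic acid to an alkyne over five centres, giving the vinyl sulfoxide.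

The saddle point and the minima on both sides were optimised at B3LYP-D3(BJ)/def2-SVP, in gas phase, and each further level is a single point on those structures. Of the three further levels, one shares its density functional with the level of the structures and has another basis set, while the other two differ in both. What shift does each of them bring? What barrier stands at each, and what reaction energy?

Throughout, read every energy as electronic energy at B3LYP-D3(BJ)/def2-SVP in the gas phase unless the sentence names something else, and every barrier as measured from the separated molecules.

The shifts come now, opening with the level that shares the density functional. In electronic energy in the gas phase, the change from B3LYP-D3(BJ)/def2-SVP to B3LYP-D3(BJ)/6-31G(d)//B3LYP-D3(BJ)/def2-SVP moves the barrier, counted from the separated molecules, by 0.3 kcal/mol, which counts as about the same. For the next level, in electronic energy in the gas phase, the change from B3LYP-D3(BJ)/def2-SVP to M06-2X/6-311+G(d,p)//B3LYP-D3(BJ)/def2-SVP raises the barrier, counted from the separated molecules, by 8.3 kcal/mol. For the remaining level, in electronic energy in the gas phase, the change from B3LYP-D3(BJ)/def2-SVP to ωB97M-V/def2-TZVP//B3LYP-D3(BJ)/def2-SVP raises the barrier, counted from the separated molecules, by 6.3 kcal/mol.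

Now the barriers themselves, in the same order. The step faces a barrier of 3.7 kcal/mol above the separated molecules, in electronic energy at B3LYP-D3(BJ)/def2-SVP in the gas phase. Then comes a barrier of 4.0 kcal/mol above the separated molecules, in electronic energy at B3LYP-D3(BJ)/6-31G(d)//B3LYP-D3(BJ)/def2-SVP in the gas phase. Next stands a barrier of 12.0 kcal/mol above the separated molecules, in electronic energy at M06-2X/6-311+G(d,p)//B3LYP-D3(BJ)/def2-SVP in the gas phase. The series closes with a barrier of 10.0 kcal/mol above the separated molecules, in electronic energy at ωB97M-V/def2-TZVP//B3LYP-D3(BJ)/def2-SVP in the gas phase.

The whole step, from the alkyne and the sulfenic acid to the vinyl sulfoxide, has a reaction energy at each level, taken in the same order again. The series opens with a -27.2 kcal/mol reaction energy between the separate, relaxed molecules of the two sides, in electronic energy at B3LYP-D3(BJ)/def2-SVP in the gas phase. Then comes a -31.6 kcal/mol reaction energy between the separate, relaxed molecules of the two sides, in electronic energy at B3LYP-D3(BJ)/6-31G(d)//B3LYP-D3(BJ)/def2-SVP in the gas phase. Next stands a -21.0 kcal/mol reaction energy between the separate, relaxed molecules of the two sides, in electronic energy at M06-2X/6-311+G(d,p)//B3LYP-D3(BJ)/def2-SVP in the gas phase. The series closes with a -30.5 kcal/mol reaction energy between the separate, relaxed molecules of the two sides, in electronic energy at ωB97M-V/def2-TZVP//B3LYP-D3(BJ)/def2-SVP in the gas phase.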